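Look at what sits on the reacting atoms in `C=C/[CH:3]=[N+:4](/C)[CH2-:1].C[Se][CH:8]=[CH2:9]>>C=C[C@H:3]1[N:4](C)[CH2:1][CH2:9][C@H:8]1[Se]C`. In the ylide `C=C/[CH:3]=[N+:4](/C)[CH2-:1]`, C3 carries one hydrogen and a vinyl group, so another carbon-carbon double bond stands right next to the reacting chain of C3, N4 and C1. N4 carries a methyl group and the formal plus charge. C1 is a methylene end with two hydrogens and the formal minus charge. The other molecule, `C[Se][CH:8]=[CH2:9]`, is methyl vinyl selenide. C8 carries one hydrogen and the selenium atom, and that selenium carries a methyl group. C9 is the methylene end of its double bond, with two hydrogens and nothing else. The step drawn here, read from left to right, is a 1,3-dipolar cycloaddition of an azomethine ylide to an alkene. Follow the labels across the arrow. C3-C8 forms and C1-C9 forms, two new carbon-carbon bonds, and a ring closes through N4. C3-N4 drops to a single bond, and C8-C9 drops to a single bond. N4-C1 is drawn as a single bond on both sides of the arrow, and the formal charges on N4 and C1 are gone in the product. Every atom of both molecules ends up in that one product. The product `C=C[C@H:3]1[N:4](C)[CH2:1][CH2:9][C@H:8]1[Se]C` is a pyrrolidine: a ring of five atoms, four carbons and one nitrogen. Around the ring the atoms run N4, C1, C9, C8, C3 and back to N4. The methyl group stays on N4, the vinyl group stays on C3 and the methylseleno group stays on C8, so the two carbons with substituents end up as ring neighbours. C1 and C9 end up as neighbouring ring methylene groups, each with two hydrogens. The vinyl double bond outside the ring is drawn the same on both sides of the arrow. The product is drawn with its configuration marked at C3 and C8. At the saddle point of this step the reacting atoms form a ring of five atoms, and the shape is exo. At B3LYP-D3(BJ)/def2-SVP in the gas phase: electronic energies, counted from the complex of the two partners; a bond's progress is the share made of its change in Wiberg bond order between the path's two ends. 6.1 kcal/mol is the barrier, -49.9 kcal/mol the reaction energy. At the saddle point C3-C8 measures 2.81 Å (bond order 0.17) and C1-C9 measures 2.26 Å (bond order 0.34). At the saddle point the two forming bonds have come 26% of their way on the mean; its class, 258 steps computed alike, has a median of 27%, with eight of ten from 20% to 30%: this step lies inside that span. These steps split at their median reaction energy, -43.0 kcal/mol: the more downhill half has its saddle points at a median of 26%, the other half at 27%: within a point of each other: in this class the two halves do not part; this step is of the more downhill half. Beside two other classes computed alike, from the most downhill on, each with its median reaction energy and the median of how far the bonds have come at its saddle points: this step's own class, 258 steps: -43.0 kcal/mol, 27%; 43 steps of the kind a retro-Diels-Alder loss of an alkene from a bicyclooctadiene to an arene: -10.3 kcal/mol, 50%; 210 steps of the kind an electrocyclic ring opening of a cyclobutene: -9.5 kcal/mol, 45%. A next step of this step's class has 7 points to allow for around the class's median: eight of ten or more of its steps keep within that. For steps of this kind the more reliable ωB97M-V/def2-TZVP puts the reaction energy about 9 kcal/mol lower than B3LYP-D3(BJ)/def2-SVP does, which would make it about -59 kcal/mol for this step. At ωB97M-V/def2-TZVP the median reaction energy for this step's class would be about -52 kcal/mol in place of -43.0 kcal/mol.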